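`C[C@H:9]1[CH:7]=[C:4](c2ccncc2)[CH2:2][C:5]1=[O:6]`

The carbonyl carbon C5 in `C[C@H:9]1[CH:7]=[C:4](c2ccncc2)[CH2:2][C:5]1=[O:6]>>C/[CH:9]=[CH:7]/[C:4](c1ccncc1)=[CH2:2].[C-:5]#[O+:6]` has C9, which carries a methyl group and one hydrogen, on one side and the methylene carbon C2 on the other. As drawn, from left to right, this step is a cheletropic loss of carbon monoxide from a cyclic ketone to a diene. The reactant is a five-membered ring running C5, C9, C7, C4, C2, with a double bond between C7 and C4 and a pyridine ring on C4, attached through the carbon opposite its nitrogen. C9 is a stereocentre, drawn with a defined configuration. C9-C5 breaks and C2-C5 breaks, which opens the ring and frees C5 with O6 as carbon monoxide. C5-O6, a double bond in the ketone, is drawn as a triple bond in carbon monoxide, with a negative formal charge on C5 and a positive one on O6. C7-C4 drops to a single bond. C9-C7 rises to a double bond, drawn trans, with the methyl group and C4 on opposite sides. C4-C2 rises to a double bond, and C2 becomes the methylene end of the diene. Barriers are heights above the reactant at its lowest located minimum; the barriers told here are electronic energies, all at B3LYP-D3(BJ)/def2-SVP; the geometries are those optimised in the gas phase, and a solvent model enters by single-point energies on them. This step's barrier stands at 52.6 kcal/mol in the gas phase and at 54.8 kcal/mol in a conductor-like polarizable continuum model of acetonitrile: the change of medium shifts the barrier by +2.2 kcal/mol. Among the steps counted for the class, 453 in all, this change of medium moves the barrier by +1.9 kcal/mol in the median; +1.0 kcal/mol to +2.4 kcal/mol covers eight of ten steps; this step, itself counted, lies within that span. For a further step that belongs to this class, the class's rule gives that step's barrier in the conductor-like model of acetonitrile as the one in the gas phase plus 1.9 kcal/mol, in most cases within 0.9 kcal/mol, the span's greatest distance from the median; that margin is on the change of medium alone. On the present step 52.6 kcal/mol plus 1.9 kcal/mol comes out at 54.5 kcal/mol; in the conductor-like model of acetonitrile the calculation finds 54.8 kcal/mol, so that 0.3 kcal/mol lies between the two, inside the margin; without the 1.9 kcal/mol of the rule the gap is 2.2 kcal/mol.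

How often such an estimate holds was counted on some computed cases of the class; for further cases it may hold less often.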